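`C[S@@:2](=[O:6])[C@H:9]1CC[CH2:3]1>>C[S:2][OH:6].C1C[CH:3]=[CH:9]1`

`C[S@:2](=[O:6])[CH2:9][CH2:3]C(F)(F)F>>C[S:2][OH:6].FC(F)(F)[CH:3]=[CH2:9]`

As drawn, from left to right, either reaction is a sulfoxide syn elimination.

Both members keep the same core: S2 bears a methyl group and the oxygen O6, S2 is bonded to C9, and C3, next to C9, carries the hydrogen H3. In both, H3-O6 forms, H3-C3 breaks, C9-S2 breaks, S2-O6 drops to a single bond, and C3-C9 rises to a double bond. What differs is the group on S2, and C9 and C3 belong to that group, which puts the change on the reacting atoms themselves. The cyclobutyl member carries a four-membered carbon ring on sulfur. There C9 and C3 are neighbouring ring atoms, and the two remaining ring carbons are methylene groups. In the 3,3,3-trifluoropropyl member the chain is open: C9 is a methylene carbon, and C3, the atom that gives up H3, bears a trifluoromethyl group. Both members give the same sulfur product, with S2 bonded to the methyl group and to O6, which now holds the former H3. The alkene is cyclobutene from the cyclobutyl member and 3,3,3-trifluoropropene from the 3,3,3-trifluoropropyl member.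

Every barrier below is an electronic energy in the gas phase; the energies at both levels rest on the geometries optimised at B3LYP-D3(BJ)/def2-SVP; both members' barriers are counted from the reactant at its lowest located minimum; gaps of 1.0 kcal/mol or less are left uncalled.

The barriers at M06-2X/def2-TZVP are 38.2 kcal/mol for the cyclobutyl member and 32.4 kcal/mol for the 3,3,3-trifluoropropyl member; between the two lies a gap of 5.8 kcal/mol, the 3,3,3-trifluoropropyl member being the lower.

At ωB97M-V/def2-TZVP, the cyclobutyl member has a barrier of 39.8 kcal/mol and the 3,3,3-trifluoropropyl member one of 33.9 kcal/mol, a gap of 5.9 kcal/mol with the 3,3,3-trifluoropropyl member as the lower.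

Going from M06-2X/def2-TZVP to ωB97M-V/def2-TZVP, the barrier of the cyclobutyl member moves by +1.6 kcal/mol, that of the 3,3,3-trifluoropropyl member by +1.5 kcal/mol; the gap between the two, counted as the 3,3,3-trifluoropropyl member's barrier less the cyclobutyl member's, changes from -5.8 kcal/mol to -5.9 kcal/mol, by 0.1 kcal/mol.

Over 72 counted pairs, made of 66 reactions of this class, the median size of a barrier's move is 1.7 kcal/mol, that of a gap's move 0.1 kcal/mol; 0.4 kcal/mol or less is the move of eight gaps in ten; of the 55 pairs whose gap is called at M06-2X/def2-TZVP, the order at ωB97M-V/def2-TZVP is the same in 55, the reverse in none and too close to call in none; this pair is among those counted.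

Turning to a further pair of the class, the gap at M06-2X/def2-TZVP stands for the gap at ωB97M-V/def2-TZVP, give or take 0.4 kcal/mol in eight cases of ten; against a gap's 0.1 kcal/mol, a barrier's own median move is 1.7 kcal/mol: twice as much or more; how true either level is lies outside these numbers.

The gap of this pair moves by 0.1 kcal/mol, which lies within the 0.4 kcal/mol that covers eight cases of ten; and the order stands: the lower barrier is the 3,3,3-trifluoropropyl member's at M06-2X/def2-TZVP and at ωB97M-V/def2-TZVP.

How often such an estimate holds was counted on some computed cases of the class; for further cases it may hold less often.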